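Six reacting atoms form the ring at the saddle point of `c1csc(/[CH:5]=[CH:3]/[CH:1]=[CH2:2])c1.N#C/[CH:7]=[CH:9]/C#N>>N#C[C@@H:7]1[CH2:2][CH:1]=[CH:3][C@@H:5](c2cccs2)[C@H:9]1C#N`, and they are C2, C1, C3, C5, C9 and C7. Before any energy enters, what can the drawing itself settle? The chain of C2, C1, C3 and C5 carries the sulfur-containing ring on C5, and C7 and C9 each carry a cyano group. The new bonds are C2-C7 and C5-C9, and these two close a ring of six carbons in `N#C[C@H:9]1[C@H:7](C#N)[CH2:2][CH:1]=[CH:3][C@H:5]1c1cccs1`. In the drawn product C1-C3 rises to a double bond, while C2-C1, C3-C5 and C7-C9 each drop to a single bond. As drawn, from left to right, this step is a Diels-Alder reaction.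

What has to be known next is where the structures behind any energy come from. The saddle point and the minima on both sides were optimised at B3LYP-D3(BJ)/def2-SVP in gas phase, and each other level here is a single point on those geometries. How high does the barrier stand over the separated molecules? And how far does that number depend on the level that prices it? For what comes, the level is B3LYP-D3(BJ)/def2-SVP in the gas phase and the energies are given in electronic energy, unless something else is named; a barrier is counted from the separated molecules.

A careful reader asks for the shifts first, before any barrier itself. As for the first of the other levels, going from B3LYP-D3(BJ)/def2-SVP to B3LYP/6-31G(d)//B3LYP-D3(BJ)/def2-SVP, in electronic energy in the gas phase, raises the barrier, counted from the separated molecules, by 11.6 kcal/mol. The second of them needs the same question, and here going from B3LYP-D3(BJ)/def2-SVP to ωB97X-D/def2-SVP//B3LYP-D3(BJ)/def2-SVP, in electronic energy in the gas phase, raises the barrier, counted from the separated molecules, by 4.1 kcal/mol. With both shifts known, what are the barriers themselves? In the calculation, with the saddle point and the minima on both sides kept as optimised at B3LYP-D3(BJ)/def2-SVP, the barrier in electronic energy above the separated molecules in the gas phase comes to 9.0 kcal/mol at B3LYP-D3(BJ)/def2-SVP, 20.6 kcal/mol at B3LYP/6-31G(d) and 13.1 kcal/mol at ωB97X-D/def2-SVP.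

One further thing has to be known: how the two sides of the drawn step stand against each other. For `C=C/C=C/c1cccs1` and `N#C/C=C/C#N` going to `N#C[C@H]1[C@H](C#N)CC=C[C@H]1c1cccs1`, the calculation arrives at a reaction energy of -38.0 kcal/mol between the separate, relaxed molecules of the two sides, in electronic energy at B3LYP-D3(BJ)/def2-SVP in the gas phase. Next comes a reaction energy of -25.6 kcal/mol between the separate, relaxed molecules of the two sides, in electronic energy at B3LYP/6-31G(d)//B3LYP-D3(BJ)/def2-SVP in the gas phase. Last stands a reaction energy of -48.0 kcal/mol between the separate, relaxed molecules of the two sides, in electronic energy at ωB97X-D/def2-SVP//B3LYP-D3(BJ)/def2-SVP in the gas phase.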